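`C=CC[N+:2](=[CH2:6])[O-:9].C[C:4](C=O)=[CH2:1]`

Which bonds have to be made, and which broken, among C6, C4, C1, O9 and N2? You can read that off the reaction as drawn: `C=CC[N+:2](=[CH2:6])[O-:9].C[C:4](C=O)=[CH2:1]>>C=CC[N:2]1[CH2:6][C@:4](C)(C=O)[CH2:1][O:9]1`. The step drawn here, read from left to right, is a 1,3-dipolar cycloaddition of a nitrone to an alkene. Two bonds form: C6-C4 and O9-C1. Does anything break outright? No: C6-N2 drops to a single bond, and so does C4-C1. What are the two molecules? In the nitrone `C=CC[N+:2](=[CH2:6])[O-:9]`, N2 carries the formal plus charge and O9 the formal minus charge; C6 is a methylene end doubly bonded to N2, and N2 also bears an allyl group. The alkene `[CH2:1]=[C:4](C)C=O` has its methylene end at C1, while C4 bears a methyl group and a formyl group. And what comes out? In the product `C=CC[N:2]1[CH2:6][C@:4](C)(C=O)[CH2:1][O:9]1` the formal charges are gone, and N2, C6, C4, C1 and O9 make up a ring of five atoms. C4 is a stereocentre there, drawn with one configuration. The level is B3LYP-D3(BJ)/def2-SVP throughout, and the kind of energy is electronic; each barrier stands above the separated molecules; every structure stays as optimised in the gas phase; a solvent model changes the energy alone. This step's numbers are for its exo transition state. This step has a barrier of 7.1 kcal/mol in the gas phase and one of 7.8 kcal/mol in a conductor-like polarizable continuum model of toluene; that makes a shift of +0.7 kcal/mol. Taking the 489 counted steps of the class together, the same change of medium shifts the barrier by +1.6 kcal/mol in the median, and by +0.9 kcal/mol to +2.4 kcal/mol in eight of ten; this step belongs to those counted and lies below that span. Turning to a further step of this class, the barrier in the gas phase plus 1.6 kcal/mol serves as the estimate of the one in the conductor-like model of toluene, in most cases within 0.8 kcal/mol (so far does the span reach from its median); the margin speaks of the shift alone and leaves open whether the continuum model is right. On the present step 7.1 kcal/mol plus 1.6 kcal/mol comes out at 8.7 kcal/mol; computed in the conductor-like model of toluene, the barrier is 7.8 kcal/mol; the two lie 0.9 kcal/mol apart, outside the margin; with nothing added the gap would be 0.7 kcal/mol: on this step the rule does worse than leaving the barrier as it is.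

How often such an estimate holds was counted on some computed cases of the class; for further cases it may hold less often.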